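What did the forecaster have, and what was kept from it? It had the two drawn structures, `[H]/N=[C:5](/C)[O:3][CH:9]1C[NH:4]1` and `[H]/N=[C:5](/C)[NH:4]C[CH:9]=[O:3]`, the list of bonds that change, and the method. It had no energy, no length and no bond order from the calculation.

What do the drawings alone settle? In the starting molecule O3 links C5 to C9, and C9 shares a three-membered ring with N4 and a methylene carbon. In the product that ring is gone. N4-C5 forms, C5-O3 breaks, N4-C9 breaks, and C9-O3 rises to a double bond. The reacting atoms N4, C9, O3 and C5 make a ring of four at the transition state.

How did the reasoning go from there? The forecaster reasoned that N4 would attack C5 as an internal nucleophile, with the new bond running ahead of the other changes. It thought that the opening of the small ring would trail that attack, so that N4-C9 should be stretched only in part at the saddle point. The forecaster argued that a new carbonyl group, the change to an amidine and the loss of the small ring should release much energy, which it thought would speak against a late saddle point. Against this the forecaster pictured a four-atom ring with poor orbital alignment and three bonds to reorganise at once, so that the climb should be costly. With one bond ahead and one trailing, the forecaster judged the transition state to be central.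

What has to be known first is the geometry at the saddle point. For the new bond the optimised structure has N4-C5 at 1.81 Å at the transition state, on the way to N4-C5 at 1.40 Å at the product end of the path. On this distance, the blind forecast of 1.95 Å for N4-C5 at the transition state is 0.14 Å longer than the calculated value and counts as a hit.

And the ring bond? It starts with N4-C9 at 1.44 Å at the reactant end of the path, and the saddle point shows N4-C9 at 1.51 Å at the transition state. The forecast of 1.70 Å for N4-C9 is 0.19 Å longer than the calculated value.

The third bond goes from C5-O3 at 1.39 Å at the reactant end of the path to C5-O3 at 1.91 Å at the transition state.

Lengths alone do not say how far each bond has come, and that question needs a convention: the bond orders are of Wiberg's kind, in the IAO basis and the charges are IAO charges, at B3LYP-D3(BJ)/def2-SVP. By that count, N4-C5 has covered 47% of the way to its product bond order at the transition state, and C5-O3 has covered 60% of the way to its product bond order. On this measure the guess that the new bond would run ahead of the other changes does not hold, as the breaking of C5-O3 is further along. For the ring bond, N4-C9 has covered 18% of the way to its product bond order. Is the contrast visible in the bond orders themselves? It is: the bond order of C5-O3 at the transition state, 0.38, is smaller than that of N4-C9, 0.82. As for the sequence, along the path C5-O3 changes before N4-C9. The carbonyl in the making has a C9-O3 bond order of 1.18 at the transition state. Does the oxygen carry charge meanwhile? The analysis assigns a charge of -0.38 e on O3 at the reactant end of the path and a charge of -0.57 e on O3 at the transition state.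

Where does all this place the saddle point on the path? On average the three forming and breaking bonds stand at 42% of their change in bond order, with a synchronicity of 0.71 at the transition state. The position: the blind forecast that the transition state would be central holds: the saddle point is central.

What remains is the energy, and here too the convention must stand before the number: energies are given in electronic energy at ωB97M-V/def2-TZVP//B3LYP-D3(BJ)/def2-SVP in the gas phase, unless something else is named, and a barrier is counted from the minimum at the reactant end of the path. What lies at the far end of the path? The calculation finds a -25.8 kcal/mol reaction energy in electronic energy between the minima at the two ends of the path at ωB97M-V/def2-TZVP//B3LYP-D3(BJ)/def2-SVP in the gas phase. How high is the climb? It comes out as a 45.5 kcal/mol barrier in electronic energy above the minimum at the reactant end of the path at ωB97M-V/def2-TZVP//B3LYP-D3(BJ)/def2-SVP in the gas phase. For the height, the blind forecast of 36.0 kcal/mol for the barrier in electronic energy above the minimum at the reactant end of the path at ωB97M-V/def2-TZVP//B3LYP-D3(BJ)/def2-SVP in the gas phase lies 9.5 kcal/mol under the calculated value.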